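`CC(C)(C)/[CH:8]=[N+:9](/C)[O-:4].FC(F)(F)[C:1]#[CH:2]`

Two new bonds are needed in this reaction: C8-C2 forms between the nitrone carbon and the hydrogen-bearing carbon of the alkyne, and O4-C1 forms between the nitrone oxygen and the substituted carbon of the alkyne, while C8-N9 drops to a single bond and C2-C1 drops to a double bond. Every atom of both starting molecules stays in the product, and nothing is split off.

The molecule that supplies C8 is a nitrone, `CC(C)(C)/[CH:8]=[N+:9](/C)[O-:4]`. Its reacting chain runs C8, N9, O4. C8 is joined to N9 by a double bond, and O4 is joined to N9 by a single bond. N9 carries a formal positive charge and O4 a formal negative charge. C8 bears one hydrogen and a tert-butyl group, and N9 bears a methyl group.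

The other molecule is a terminal alkyne, `FC(F)(F)[C:1]#[CH:2]`. C1 and C2 are joined by a triple bond; C1 carries a trifluoromethyl group and C2 carries one hydrogen.

The product, `CC(C)(C)[C@@H:8]1[N:9](C)[O:4][C:1](C(F)(F)F)=[CH:2]1`, contains one ring of five atoms. Going round it from C8, the atoms run N9, O4, C1, C2 and back to C8. The formal charges of the nitrone are gone, and the ring nitrogen N9 still carries its methyl group. C8 now has four single bonds, to N9, C2, its hydrogen and the tert-butyl group, and it is drawn with one configuration. C2 keeps its hydrogen. The tert-butyl group ends up on C8, bonded to N9 and C2, and the trifluoromethyl group on C1, bonded to O4 and C2, with C2 between the two substituted ring carbons.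

A card of this reaction's class is counted over 34 reactions that we have computed ourselves, each with a path that joins its two ends; each is, as drawn, a 1,3-dipolar cycloaddition of a nitrone to an alkyne; all of them are computed here along the path that bonds the substituted carbon of the alkyne to the oxygen end of the dipole, and vary in the group on the nitrone's carbon and in the group on the triple bond. Energies are electronic energies at ωB97M-V/def2-TZVP//B3LYP-D3(BJ)/def2-SVP in the gas phase; a barrier counts from the separated molecules. From 8.3 kcal/mol to 14.9 kcal/mol run the middle eight tenths of the card's barriers; the median of all is 10.7 kcal/mol. The card's test on itself: each member is left out in turn and given the median of the others; the mean absolute error is 1.8 kcal/mol, and 65% of the estimates lie within two kcal/mol. This reaction's own estimate, made without it, is 10.7 kcal/mol. The barrier from the calculation itself is 11.2 kcal/mol. That lies inside the span of the card's middle eight tenths. At 0.5 kcal/mol too low, the estimate's miss is smaller than the card's mean error of 1.8 kcal/mol. At the saddle point, C8-C2 measures 2.05 Å to 2.23 Å in eight of ten of the card's reactions, 2.17 Å by the card's estimate and 2.26 Å in the calculation; O4-C1 measures 2.03 Å to 2.27 Å in eight of ten of the card's reactions, 2.11 Å by the card's estimate and 2.13 Å in the calculation. Judged by how far the bond changes have come, the transition state is early.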